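Formyl member: `CO[C:9]1=[C:3](C=O)[CH2:5][N:4]=[N:2][CH2:6]1>>CO[C:9]([C:3](C=O)=[CH2:5])=[CH2:6].[N:4]#[N:2]`

2-pyridyl member: `CO[C:9]1=[C:3](c2ccccn2)[CH2:5][N:4]=[N:2][CH2:6]1>>CO[C:9]([C:3](c1ccccn1)=[CH2:5])=[CH2:6].[N:4]#[N:2]`

The two reactions drawn here belong to one class: read from left to right, each is a retro-Diels-Alder loss of dinitrogen from a 3,6-dihydropyridazine to a diene.

Same in both: a six-membered ring of C9, C3, C5, N4, N2 and C6, with a methoxy group on C9, a double bond C3-C9, a double bond N2-N4, and methylene carbons at C5 and C6. C5 is bonded to N4, and C6 to N2. The bond changes are the same too. Two bonds break, C5-N4 and C6-N2, and no bond forms between atoms that were apart. As drawn, C3-C9 drops to a single bond, C5-C3 rises to a double bond, C9-C6 rises to a double bond, and N2-N4 rises to a triple bond.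

The one change is the group on C3: a formyl group in the formyl member, and in the 2-pyridyl member a 2-pyridyl group, attached through the ring carbon next to its nitrogen. Position: neither breaking bond ends at C3, but both its ring bonds change order, and C3 is directly bonded to C5, one end of a breaking bond.

Products: dinitrogen, plus an open-chain diene with methylene ends at C5 and C6, its inner carbons C3 and C9 joined by a single bond, the varied group on C3 and the methoxy group on C9.

Both members' barriers are counted from the reactant at its lowest located minimum; both kinds of energy rest on the geometries computed at B3LYP-D3(BJ)/def2-SVP, and the harmonic frequencies are computed there too; no lower barrier is named where the two lie within 1.0 kcal/mol; all barriers here come from one level, B3LYP-D3(BJ)/def2-SVP, in the gas phase; 298.15 K and 1 atm, ideal gas, are the conditions of the free energies.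

The barriers in electronic energy are 9.5 kcal/mol for the formyl member and 10.5 kcal/mol for the 2-pyridyl member, a gap of 1.0 kcal/mol: too close to call.

In free energy the barrier is 8.1 kcal/mol for the formyl member and 9.5 kcal/mol for the 2-pyridyl member: the two lie 1.4 kcal/mol apart, and the formyl member has the lower barrier.

From electronic energy to free energy the formyl member's barrier moves by -1.4 kcal/mol and the 2-pyridyl member's by -1.0 kcal/mol; the 2-pyridyl member's barrier less the formyl member's makes a gap of +1.0 kcal/mol before the change and of +1.4 kcal/mol after, a move of 0.4 kcal/mol.

Among 315 counted pairs that 253 reactions of the class form, by size, the median move is 1.8 kcal/mol for a barrier and 0.4 kcal/mol for a gap, and eight gaps of ten move by 0.7 kcal/mol or less; the order that is called in electronic energy, in 144 pairs, stands in free energy in 120, is turned round in none and is too close to call in 24; this pair is among those counted.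

When a further pair of the class is taken up, the gap in electronic energy carries over to free energy as it is, within 0.7 kcal/mol in eight cases of ten; the barriers themselves move at least twice as far: 1.8 kcal/mol in the median against 0.4 kcal/mol; none of these numbers says how accurate the harmonic treatment is.

This pair's gap moves by 0.4 kcal/mol, within the allowance of 0.7 kcal/mol; and an order that cannot be called in electronic energy is called in free energy: the lower barrier is the formyl member's.

How often such an estimate holds was counted on some computed cases of the class; for further cases it may hold less often.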